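What actually happens when this ring loses its nitrogen, and how high is the climb?

Let us start with the drawing, `CC(C)(C)[C@@H:5]1[CH:4]=[CH:6][CH2:2][N:9]=[N:3]1`, and read it atom by atom. C5 carries the tert-butyl group and one hydrogen, and it is bonded to N3 and to C4. C2 is a methylene carbon with no further substituent, and it is bonded to N9 and to C6. The drawn ring has six atoms. It holds two double bonds, C4-C6 on the carbon side and N9-N3 on the nitrogen side.

Now compare that with the products, which tell us what must change. C5-N3 breaks and C2-N9 breaks. That frees the two nitrogen atoms as dinitrogen, with N9-N3 ending as a triple bond. On the carbon side, C5-C4 rises to a double bond, C6-C2 rises to a double bond, and C4-C6 drops to a single bond. The diene left behind is `C=C/C=C\C(C)(C)C`.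

What might one foresee from these structures alone? The forecaster expected a strongly favourable reaction, since it would release dinitrogen and a conjugated diene. It reasoned that the transition state should therefore come early. The forecaster reasoned that the nitrogen-nitrogen bond should gain strength as the ring opens, and it judged that this would keep the barrier below that of a ring expelling a hydrocarbon. It also expected C5-N3 to stretch sooner than C2-N9, since C5 carries the alkyl group and C2 is an unsubstituted methylene carbon. The forecaster concluded that this unevenness would stop short of an intermediate, and that the path should run in one continuous stage.

Now we can turn to the calculation, and two conventions come first. Energies are given in electronic energy at B3LYP-D3(BJ)/def2-SVP in the gas phase, unless something else is named, and a barrier is counted from the minimum at the reactant end of the path. The bond orders are of Wiberg's kind, in the IAO basis and the charges are IAO charges.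

The first thing to locate is the top of the path. The transition state comes at 34% of the stretch of the path in which the bonds change. On its position, the blind forecast that the transition state would be early does not hold: judged by how far the bond changes have come, the transition state is central.

Next we ask how high that top lies. The calculation puts the climb at a barrier of 16.4 kcal/mol in electronic energy above the minimum at the reactant end of the path at B3LYP-D3(BJ)/def2-SVP in the gas phase. Right beside it stands a barrier of 20.7 kcal/mol in electronic energy above the minimum at the reactant end of the path at ωB97M-V/def2-TZVP//B3LYP-D3(BJ)/def2-SVP in the gas phase. The blind forecast of 28.0 kcal/mol for the barrier in electronic energy above the minimum at the reactant end of the path at B3LYP-D3(BJ)/def2-SVP in the gas phase was 11.6 kcal/mol too high.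

Now take the two breaking bonds, one at a time. C5-N3 is half changed at 40% of the stretch of the path in which the bonds change, and C2-N9 is half changed at 34% of that stretch. As for their sequence, the blind forecast that C5-N3 would change before C2-N9 along the path has the numbers leaning against it: they put C2-N9 ahead, though not by enough on every measure for a firm call.

Past the top, keep your eye on the two carbon-nitrogen distances and on what remains of those bonds. At 52% of the stretch of the path in which the bonds change the electronic energy at B3LYP-D3(BJ)/def2-SVP in the gas phase is 11.0 kcal/mol above the minimum at the reactant end of the path, with C5-N3 at 2.01 Å (bond order 0.31), C2-N9 at 2.14 Å (0.26).

Then look at C5-N3 and C2-N9 once more, near the product end of the path. At 96% of that stretch the energy is -10.9 kcal/mol, with C5-N3 at 2.45 Å (bond order 0.06), C2-N9 at 2.56 Å (0.05).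

On the stages of the path, the blind forecast that the path would run in one stage holds: the path has a single stage.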